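Notes to self on what gets quoted as the barrier of this cycloaddition. Start with the drawn structures. In `C1CC1[N+:1](=[CH2:3])[O-:9]` the nitrogen N1 carries a cyclopropyl group, a formal positive charge and a double bond to the methylene carbon C3, while O9 sits on N1 with a formal negative charge. In `N#CC[CH:2]=[CH2:5]` the double bond runs between C2 and the terminal methylene C5, and C2 bears a methylene group that leads on to the cyano group. The product is `N#CC[C@H:2]1[CH2:3][N:1](C2CC2)[O:9][CH2:5]1`. Reading across, C3-C2 forms and O9-C5 forms. C3-N1 drops to a single bond, and C2-C5 drops to a single bond. The reacting atoms form a ring of five atoms at the transition state, and its shape is exo.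

Open questions for later: how high is the saddle point above the two molecules? How does that figure change with the kind of energy in which it is quoted?

Convention before anything else: barriers are counted from the separated molecules; unless something else is named they are given in electronic energy, in the gas phase, at ωB97M-V/def2-TZVP//B3LYP-D3(BJ)/def2-SVP. For the bare starting figure the calculation finds a barrier in electronic energy above the separated molecules at ωB97M-V/def2-TZVP//B3LYP-D3(BJ)/def2-SVP in the gas phase that comes to 13.7 kcal/mol.

Now walk through the kinds of energy. With the vibrational ground level included, going from electronic energy to electronic energy with zero-point energy at B3LYP-D3(BJ)/def2-SVP in the gas phase raises the barrier, counted from the separated molecules, by 1.6 kcal/mol. The enthalpy of activation is the difference in heat content between the saddle point and the starting molecules, meaning the electronic energy with zero-point and thermal terms on top. For this step, going from electronic energy to enthalpy at B3LYP-D3(BJ)/def2-SVP in the gas phase moves the barrier, counted from the separated molecules, by 0.9 kcal/mol, which counts as about the same. The computed value is a barrier in enthalpy above the separated molecules at ωB97M-V/def2-TZVP//B3LYP-D3(BJ)/def2-SVP in the gas phase that comes to 14.6 kcal/mol.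

Next the free energy. Here going from electronic energy to free energy (harmonic, 1 atm) at B3LYP-D3(BJ)/def2-SVP in the gas phase raises the barrier, counted from the separated molecules, by 14.2 kcal/mol. The saddle point then has a barrier in free energy (harmonic, 1 atm) above the separated molecules at ωB97M-V/def2-TZVP//B3LYP-D3(BJ)/def2-SVP in the gas phase that comes to 27.8 kcal/mol. What does the treatment of the low modes do? Handled that way, the step shows a barrier in free energy (low modes after Grimme, 1 atm) above the separated molecules at ωB97M-V/def2-TZVP//B3LYP-D3(BJ)/def2-SVP in the gas phase that comes to 28.6 kcal/mol. The remaining choice is the standard state, and with it changed the step has a barrier in free energy (low modes after Grimme, 1 M) above the separated molecules at ωB97M-V/def2-TZVP//B3LYP-D3(BJ)/def2-SVP in the gas phase that comes to 26.7 kcal/mol.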